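The first thought on seeing the structures goes to the two sides of the arrow: `CC[C:3]#[N+:1][CH2-:2].C/[CH:6]=[CH:5]\CC#N>>CC[C:3]1=[N:1][CH2:2][C@H:5](CC#N)[C@@H:6]1C`. As drawn, from left to right, this step is a 1,3-dipolar cycloaddition of a nitrile ylide to an alkene. Partner A is `[CH2-:2][N+:1]#[C:3]CC`, which bears N1, C2 and C3, and partner B is `C/[CH:6]=[CH:5]\CC#N`, which bears C5 and C6. Partner A has an ethyl group on C3 and a methylene end at C2, with N1 between these two carbons. Partner B is a cis alkene: C6 bears a methyl group, and C5 bears a cyanomethyl group. The product is a five-membered ring with a carbon-nitrogen double bond. Two bonds form, C3-C6 and C2-C5.

The forecaster judged the alkene to be essentially unactivated. It reasoned that the electronic barrier should be small. It expected the free-energy barrier to be mostly the entropy penalty of bringing two molecules together. The forecaster expected the forming bonds to differ in length. It reasoned that the nearby cyano group should make C5 slightly electrophilic, which is probably a mistake, as such a group tends to make the far carbon, C6, the more electrophilic one. It took C2 for the nucleophilic end, probably wrongly, as in such a nitrile ylide that is usually C3, and so argued that C2 should engage C5 more strongly than C3 engages C6. C2-C5 should then be the shorter forming bond, and C3-C6 should be the longer one. The forecaster concluded that the transition state should lie early, since the reaction should be strongly exergonic and the barrier should be low.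

The calculation takes up these questions in turn. Energies are given in free energy (harmonic, 1 atm) at ωB97M-V/def2-TZVP//B3LYP-D3(BJ)/def2-SVP in the gas phase and a barrier is counted from the separated molecules, unless something else is named. Ring closure comes with a reaction energy that comes to -57.6 kcal/mol in free energy (harmonic, 1 atm) between the separate, relaxed molecules of the two sides at ωB97M-V/def2-TZVP//B3LYP-D3(BJ)/def2-SVP in the gas phase. The next question is the climb to the saddle point, taken apart into the distortion of each partner and the interaction between them. The 10.1 kcal/mol of electronic energy to distort partner A, the 4.7 kcal/mol of electronic energy to distort partner B and the electronic interaction energy of -12.0 kcal/mol between them add up to the barrier of 2.8 kcal/mol in electronic energy above the separated molecules at B3LYP-D3(BJ)/def2-SVP in the gas phase. Of the two distortions, the electronic distortion energy of partner A at B3LYP-D3(BJ)/def2-SVP in the gas phase, 10.1 kcal/mol, is larger than that of partner B, 4.7 kcal/mol. Next comes the climb in free energy, with five methods applied to the same structures. With the saddle point and the minima on both sides kept as optimised at B3LYP-D3(BJ)/def2-SVP, the barrier in free energy (harmonic, 1 atm) above the separated molecules in the gas phase comes to 16.4 kcal/mol at B3LYP-D3(BJ)/def2-SVP, 16.8 kcal/mol at M06-2X/6-31G(d), 18.5 kcal/mol at ωB97X-D/def2-SVP, 20.4 kcal/mol at ωB97X-D/def2-TZVP and 19.4 kcal/mol at ωB97M-V/def2-TZVP. The blind forecast of 19.0 kcal/mol for the barrier in free energy (harmonic, 1 atm) above the separated molecules at ωB97M-V/def2-TZVP//B3LYP-D3(BJ)/def2-SVP in the gas phase came out 0.4 kcal/mol too low, which counts as a hit.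

The geometry of the saddle point comes next. The optimised structure has C3-C6 at 2.39 Å at the transition state, set against C3-C6 at 1.53 Å at the product end of the path. The blind forecast of 2.45 Å for C3-C6 at the transition state came out 0.06 Å too long, which counts as a hit. The other new bond comes with C2-C5 at 2.55 Å and C2-C5 at 1.55 Å at the product end of the path. The blind forecast of 2.25 Å for C2-C5 at the transition state came out 0.30 Å too short. Side by side, C2-C5 at the transition state, 2.55 Å, is longer than C3-C6, 2.39 Å. The blind forecast that C2-C5 would be the shorter forming bond does not hold.

The electronic structure comes after the geometry. Bond orders are Wiberg bond orders in the IAO basis and charges are IAO charges, at B3LYP-D3(BJ)/def2-SVP. The orbital levels start from the HOMO of partner A at -5.3 eV at B3LYP-D3(BJ)/def2-SVP and the LUMO of partner A at -0.1 eV at B3LYP-D3(BJ)/def2-SVP. The other molecule offers the HOMO of partner B at -7.4 eV at B3LYP-D3(BJ)/def2-SVP and the LUMO of partner B at -0.2 eV at B3LYP-D3(BJ)/def2-SVP. Between the two molecules, the gap from the HOMO of partner B to the LUMO of partner A at B3LYP-D3(BJ)/def2-SVP, 7.3 eV, is larger than the gap from the HOMO of partner A to the LUMO of partner B at B3LYP-D3(BJ)/def2-SVP, 5.1 eV. Charge also passes from one molecule to the other on the way to the saddle point. Partner A has given up 0.12 e of charge at the transition state, and partner B has taken up 0.12 e of charge at the transition state.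

How far have the bonds come at this point? The forming bonds carry a C3-C6 bond order of 0.24 at the transition state and a C2-C5 bond order of 0.22. Two bonds of the starting framework stand at a C6-C5 bond order of 1.66 and a C2-N1 bond order of 1.44. C3-C6 has made 24% of its change in bond order, and C2-C5 has made 23% of its change in bond order. The optimised structure has a synchronicity of 0.96 at the transition state. Along the path C3-C6 and C2-C5 change together, and along the path the bonds change in one stage. As to the place of the saddle point on the path, the blind forecast that the transition state would be early holds: the transition state is early.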